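Student: when somebody quotes the barrier of this cycloaddition, which number do they mean?

Start with the drawn structures. The dipole `Br[C:3]#[N+:7][O-:5]` carries a bromine on C3, and C3 is joined to N7, which bears O5. The partner `O=C1C=CC(=O)N1C[CH:6]=[CH2:1]` has a terminal alkene, C1 and C6. C6 is attached to a methylene group that leads to the ring nitrogen of an imide with a double bond of its own, which stays untouched. C3-C1 forms and O5-C6 forms, so a ring closes, giving `O=C1C=CC(=O)N1C[C@H:6]1[O:5][N:7]=[C:3](Br)[CH2:1]1`. At the transition state the reacting atoms make a ring of five atoms.

From the structures, the forecaster reasoned that bromine should make the dipole somewhat more reactive toward a plain alkene. It thought that the saturated methylene would insulate the alkene from the imide. The forecaster argued that only the alkene would need to distort (a mistake, since the dipole must also bend), so the climb should stay low to moderate. For the reaction energy, the forecaster reasoned that pi bonds would be traded for two sigma bonds in a relaxed ring, and it expected a strong release of energy.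

Now a convention is needed: unless something else is named, an energy here is an electronic energy at ωB97M-V/def2-TZVP on geometries from B3LYP-D3(BJ)/def2-SVP in the gas phase, and a barrier is counted from the separated molecules. For the saddle point the calculation gives a barrier of 8.1 kcal/mol in electronic energy above the separated molecules at ωB97M-V/def2-TZVP//B3LYP-D3(BJ)/def2-SVP in the gas phase. The blind forecast of 12.0 kcal/mol for the barrier in electronic energy above the separated molecules at ωB97M-V/def2-TZVP//B3LYP-D3(BJ)/def2-SVP in the gas phase came out 3.9 kcal/mol too high. On the product side, the blind forecast of -42.0 kcal/mol for the reaction energy in electronic energy between the separate, relaxed molecules of the two sides at ωB97M-V/def2-TZVP//B3LYP-D3(BJ)/def2-SVP in the gas phase came out 18.9 kcal/mol too high.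

Next, the kind of energy. With vibrations at rest included, one gets a barrier of 9.0 kcal/mol in electronic energy with zero-point energy above the separated molecules at ωB97M-V/def2-TZVP//B3LYP-D3(BJ)/def2-SVP in the gas phase. The thermal step leads to a barrier of 8.1 kcal/mol in enthalpy above the separated molecules at ωB97M-V/def2-TZVP//B3LYP-D3(BJ)/def2-SVP in the gas phase. The free energy of activation is the difference in free energy between the saddle point and the chosen starting point, and it is the quantity that enters a rate expression. The harmonic treatment yields a barrier of 21.4 kcal/mol in free energy (harmonic, 1 atm) above the separated molecules at ωB97M-V/def2-TZVP//B3LYP-D3(BJ)/def2-SVP in the gas phase. Treating the low modes differently, we find a barrier of 21.8 kcal/mol in free energy (low modes after Grimme, 1 atm) above the separated molecules at ωB97M-V/def2-TZVP//B3LYP-D3(BJ)/def2-SVP in the gas phase. Changing the standard state of that last value results in a barrier of 19.9 kcal/mol in free energy (low modes after Grimme, 1 M) above the separated molecules at ωB97M-V/def2-TZVP//B3LYP-D3(BJ)/def2-SVP in the gas phase.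

Then the level of theory: on the geometries optimised at B3LYP-D3(BJ)/def2-SVP, the saddle point's and those of the minima on both sides, the barrier in electronic energy above the separated molecules in the gas phase comes to 2.5 kcal/mol at B3LYP-D3(BJ)/def2-SVP, 7.4 kcal/mol at B3LYP/6-31G(d), 5.3 kcal/mol at B3LYP-D3(BJ)/def2-TZVP, 5.9 kcal/mol at PBE0-D3(BJ)/def2-TZVP and 8.1 kcal/mol at ωB97M-V/def2-TZVP.

Finally the medium. For the one solvent, going from the gas phase to the SMD (solvation model based on density) continuum model of toluene at B3LYP-D3(BJ)/def2-SVP, in electronic energy, raises the barrier, counted from the separated molecules, by 1.1 kcal/mol. For the other, going from the gas phase to the SMD (solvation model based on density) continuum model of acetonitrile at B3LYP-D3(BJ)/def2-SVP, in electronic energy, raises the barrier, counted from the separated molecules, by 1.6 kcal/mol.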